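Here is our molecule on the board: `C(N/C(=N/[H])[NH:1][C@H:9]1[CH2:2][CH2:7][C@@H:3]([O:5]C(=O)c2cc(OC)c(c(OC)c2)O)[CH2:4][CH2:6]1)CS`. We enter at the thiol and walk along a chain of methylene groups to a nitrogen on the central guanidine carbon. That carbon also holds an imine nitrogen bearing its hydrogen, and N1, which carries H1 and bonds to C9 of a cyclohexane ring. We go around the ring along C9-C2, C2-C7 and C7-C3, then along C3-C4 and C4-C6, and C6-C9 brings us back. C3 sits across the ring from C9 and carries O5, the ester oxygen. Beyond O5 lie the carbonyl and a benzene ring with a hydroxyl group flanked by methoxy groups. The guanidine and the ester stay intact and ride on the ring, which is the part that moves.

The step is a cyclohexane ring passing out of its chair. We follow that step along a computed path from start to end. Both geometries and energies come from OrbMol v2 (a neural network potential). The drawing leaves several matters open, and we write them on the board. Which chair do we begin in, and where do O5 and N1 point? Is that chair the lower one? What shape does the ring reach, and how deep is its pucker along the way? Where does H1 travel relative to O5? What does the top cost?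

The chair is the one in which O5 on C3 is axial and N1 on C9 is equatorial. Whether this chair is the lower of the two was not computed. The ring starts as a chair and finishes as a twist-boat. The ring's puckering amplitude is 0.56 Å in the chair, 0.57 Å at the top and 0.73 Å in the twist-boat. The distance H1···O5 moves from 4.5 Å through 2.6 Å at the top to 2.1 Å. We mark C3 and C9 on the board, as these ring carbons carry the ester and the guanidine through the motion. The potential was trained to match ωB97M-V in def2-TZVPD. Now we turn to the energies.

Barriers start from the starting form, in gas-phase electronic energy. The ring passes over a saddle point 6.6 kcal/mol above the start. A single initial conformer lies behind the barrier. The end lies 2.6 kcal/mol above the start. From the twist-boat, the ring faces a barrier of 4.0 kcal/mol for the way back. The step ends short of the inverted chair, which was not calculated.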